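What could the forecaster see, and what not? It saw the structures, the bonds that change, the level and the medium, and it saw no number of the calculation. The step as drawn is `C[CH2:5][OH:8].C[C:3](c1ncco1)=[O:6]>>C[CH:5]=[O:8].C[C@H:3](c1ncco1)[OH:6]`. The step drawn here, read from left to right, is an uncatalysed transfer of two hydrogens from an alcohol to a carbonyl group. Partner A is `C[CH2:5][OH:8]`, which bears C5, H8, H5 and O8, and partner B is `C[C:3](=[O:6])c1ncco1`, which bears C3 and O6. Partner A carries H5 on C5 and H8 on O8. Partner B carries a methyl group and an oxazole ring on C3, and C3 is doubly bonded to O6. The drawing alone settles which bonds change: H5-C3 and H8-O6 form, while H5-C5 and O8-H8 break. C5-O8 gains double-bond character, and C3-O6 drops to a single bond.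

How hard should that be? The forecaster reasoned that H5 would travel as a hydride, and that H8 would travel as a proton. A neutral exchange of this sort should be hard in the gas phase with no metal or acid at hand. The forecaster judged C5 to be weakly activated, and it thought the carbonyl a poor hydride acceptor. The ring on C3 was expected to ease the arrival of the hydride a little, and the methyl group on C5 should help slightly. The forecaster concluded that the hindrances should outweigh these helps, and it guessed a figure for the barrier. What of the geometry? The forecaster pictured H8 roughly shared between O8 and O6. It expected the hydride transfer to sit near its midpoint. The forecaster guessed a length for H8-O6 and another for H5-C5 from this picture. The forecaster reasoned that the near symmetry of the exchange would keep the transition state central.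

Before any height can mean anything, its terms must be fixed. What follows is electronic energy at B3LYP-D3(BJ)/def2-TZVP on geometries from B3LYP-D3(BJ)/def2-SVP in the gas phase, with each barrier counted from the separated molecules, wherever nothing else is named. How much does the height depend on the method chosen? One set of structures, the saddle point and the minima on both sides as optimised at B3LYP-D3(BJ)/def2-SVP, gives a barrier in electronic energy above the separated molecules in the gas phase of 22.5 kcal/mol at B3LYP-D3(BJ)/def2-SVP, 25.9 kcal/mol at B3LYP-D3(BJ)/6-31G(d), 28.9 kcal/mol at M06-2X/6-31G(d), 23.7 kcal/mol at PBE0-D3(BJ)/def2-TZVP and 27.0 kcal/mol at B3LYP-D3(BJ)/def2-TZVP. The blind forecast of 48.0 kcal/mol for the barrier in electronic energy above the separated molecules at B3LYP-D3(BJ)/def2-TZVP//B3LYP-D3(BJ)/def2-SVP in the gas phase turned out 21.0 kcal/mol too high. Does a surrounding medium alter the picture? At B3LYP-D3(BJ)/def2-SVP, in electronic energy, the SMD (solvation model based on density) continuum model of acetonitrile in place of the gas phase raises the barrier, counted from the separated molecules, by 1.3 kcal/mol. The nonpolar case needs its own check. At B3LYP-D3(BJ)/def2-SVP, in electronic energy, a conductor-like polarizable continuum model of toluene in place of the gas phase raises the barrier, counted from the separated molecules, by 1.2 kcal/mol. And what separates the two sides of the equation? Between them lies a reaction energy of 2.0 kcal/mol at B3LYP-D3(BJ)/def2-TZVP//B3LYP-D3(BJ)/def2-SVP in the gas phase, in electronic energy, between the separate, relaxed molecules of the two sides.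

Where does the energy of the climb go? The electronic distortion energy of partner B at B3LYP-D3(BJ)/def2-SVP in the gas phase, 16.1 kcal/mol, is smaller than that of partner A, 51.5 kcal/mol. The balance needs the attraction between the partners as well. The 51.5 kcal/mol of electronic energy to distort partner A, the 16.1 kcal/mol of electronic energy to distort partner B and the electronic interaction energy of -45.1 kcal/mol between them add up to the barrier of 22.5 kcal/mol in electronic energy above the separated molecules at B3LYP-D3(BJ)/def2-SVP in the gas phase.

Is the structure behind these energies a genuine saddle point? The optimised geometry has a single imaginary frequency of 1472i cm-1. Is there any stop on the way? The path runs in one stage.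

Now the geometry, bond by bond. Take the new bond to O6: the path brings H8-O6 measuring 0.98 Å at the product end of the path, and the saddle geometry shows H8-O6 measuring 1.16 Å at the transition state. The forecast of 1.15 Å for H8-O6 turned out 0.01 Å too short, which counts as a hit. Next comes the departing H5, with H5-C5 measuring 1.11 Å at the reactant end of the path, and the saddle geometry shows H5-C5 measuring 1.34 Å at the transition state. The forecast of 1.38 Å for H5-C5 turned out 0.04 Å too long, which counts as a hit. The two remaining bonds complete the set, with H5-C3 measuring 1.36 Å and O8-H8 measuring 1.22 Å.

Lengths give positions, and a reader still needs to know how far each bond has come. The bond orders are of Wiberg's kind, in the IAO basis and the charges are IAO charges, at B3LYP-D3(BJ)/def2-SVP. Does charge pass between the molecules? Partner A has given up 0.22 e of charge at the transition state, and partner B has taken up 0.22 e of charge at the transition state. What about the two carbon-oxygen bonds? The calculation shows a C5-O8 bond order of 1.32 at the transition state and a C3-O6 bond order of 1.27. For the bonds to the moving hydrogens, the bond order of O8-H8 at the transition state, 0.40, is smaller than that of H5-C5, 0.47. On the receiving side, the bond order of H5-C3 at the transition state, 0.44, and that of H8-O6, 0.47, are about the same. How far has each of the four come? H5-C3 has made 48% of its change in bond order at the transition state, and H5-C5 has made 50% of its change in bond order. H8-O6 has made 56% of its change in bond order, and O8-H8 has made 56% of its change in bond order. The four forming and breaking bonds have made 53% of their change in bond order on average. The four bonds also show a synchronicity of 0.96 at the transition state. As to the look of the transition state, the blind forecast that the transition state would be central holds: this is a central transition state.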